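Bonds to make and break in `C[Si](C)(C)[C@H:2]1[CH:1]=[CH:4][O:7]1>>C[Si](C)(C)/[CH:2]=[CH:1]\[CH:4]=[O:7]`: O7-C2 breaks, and no pair of separate atoms gets a new link. As drawn, from left to right, this step is a four-electron ring opening of a 2H-oxete. The reactant is a four-membered ring of O7, C2, C1 and C4, with a double bond between C4 and C1. O7 links C2 and C4. C2 is the saturated ring carbon and a stereocentre, carrying one hydrogen and the trimethylsilyl group. The product is an open chain, an unsaturated aldehyde, with C4 as the aldehyde carbon and the trimethylsilyl group on C2. O7-C4 rises to a double bond, the aldehyde carbonyl. C1-C2 rises to a double bond, drawn cis: silicon and C4 stand on the same side of it. C4-C1 drops to a single bond. The barriers told here are electronic energies, all at B3LYP-D3(BJ)/def2-SVP; nothing was optimised in a solvent model: the gas-phase geometries are kept, and the energy in such a model is computed on them as they are; each barrier stands above the reactant at its lowest located minimum. For this step the calculation gives a barrier of 23.1 kcal/mol in a conductor-like polarizable continuum model of acetonitrile and of 23.5 kcal/mol in the SMD (solvation model based on density) continuum model of acetonitrile: the change of model shifts the barrier by +0.4 kcal/mol. Across the 318 steps counted in this class, this change of model moves the barrier by +0.3 kcal/mol in the median; +0.1 kcal/mol to +0.5 kcal/mol covers eight of ten steps; this step belongs to those counted and lies within that span. With a further step of the class in view, the estimate of the barrier in the SMD model of acetonitrile is the value in the conductor-like model of acetonitrile plus 0.3 kcal/mol; the margin on that is 0.2 kcal/mol (so far does the span reach from its median); what the margin covers is the shift's spread among the counted steps, not a model's error; at 0.2 kcal/mol the margin is over half of the median's 0.3 kcal/mol: the rule says which way the barrier shifts rather than how far. Worked through for this step, 23.1 kcal/mol plus 0.3 kcal/mol equals 23.4 kcal/mol; in the SMD model of acetonitrile the calculation finds 23.5 kcal/mol, a distance of 0.1 kcal/mol, inside the margin; the barrier in the conductor-like model of acetonitrile, left as it is, lies 0.4 kcal/mol from the value computed in the SMD model of acetonitrile.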